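`Br[C:2]([CH:5]=[CH2:3])=[CH2:7].C[C:6]([N+](=O)[O-])=[CH2:9]`

Bonds to make and break, by label: C3-C9 forms, joining a methylene end of the diene to the methylene end of the alkene, and C7-C6 forms, joining the other methylene end of the diene to the alkene's substituted carbon. In the same step C5-C2 rises to a double bond, C3-C5 drops to a single bond, C2-C7 drops to a single bond and C9-C6 drops to a single bond. Two bonds form, none breaks outright, and no atom leaves.

Whole reaction: `Br[C:2]([CH:5]=[CH2:3])=[CH2:7].C[C:6]([N+](=O)[O-])=[CH2:9]>>C[C@:6]1([N+](=O)[O-])[CH2:7][C:2](Br)=[CH:5][CH2:3][CH2:9]1`.

The diene is `C=CC(=C)Br`, with labels `Br[C:2]([CH:5]=[CH2:3])=[CH2:7]`. It is a four-carbon open chain running C7, C2, C5, C3, with bromine on C2. C5 carries one hydrogen, and C3 and C7 are the two methylene ends. Its one substituent therefore sits on an inner carbon, right next to the reacting end C7.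

The alkene is `C=C(C)[N+](=O)[O-]`, with labels `C[C:6]([N+](=O)[O-])=[CH2:9]`. C9 is a bare methylene end. C6 carries a methyl group and a nitro group, the latter bound through its nitrogen, which has a formal plus charge, with a formal minus charge on one oxygen.

At the transition state the reacting atoms form a ring of six atoms, and the path is exo.

The product is `C[C@@]1([N+](=O)[O-])CCC=C(Br)C1`, with labels `C[C@:6]1([N+](=O)[O-])[CH2:7][C:2](Br)=[CH:5][CH2:3][CH2:9]1`. Its ring has six carbons, in the order C6, C7, C2, C5, C3, C9, and one double bond, between C2 and C5. The bromine stays on C2, now a ring alkene carbon. The methyl and nitro groups both stay on C6, now a quaternary ring carbon with one configuration drawn. C3, C7 and C9 are ring methylenes. One ring carbon, C7, stands between C6 and the bromine-bearing C2.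

39 reactions that we have computed ourselves make up a card of this reaction's class: each, as drawn, a Diels-Alder reaction, each with a path that joins its two ends; all of them are computed here along the path that puts the dienophile's carbonyl, cyano or nitro group exo (away from the diene's inner carbons) and places the carbon that bears it 1,3 to the diene's substituted carbon on the new ring, and pair a 2-substituted open-chain diene with a 1,1-disubstituted alkene. A barrier counts from the separated molecules; all energies are electronic, at ωB97M-V/def2-TZVP//B3LYP-D3(BJ)/def2-SVP in the gas phase. The card's median barrier is 17.6 kcal/mol, and eight of ten of its barriers lie between 15.8 kcal/mol and 18.5 kcal/mol. With each member left out in turn, the median of the others misses its barrier by 1.0 kcal/mol on the mean and comes within two kcal/mol for 90% of them. For this reaction the estimate, the median of the other members, is 17.6 kcal/mol. Its calculated barrier is 17.6 kcal/mol. Among the card's barriers this one lies inside the span that holds eight of ten. The estimate came out exactly right, to the tenth; the card's mean error is 1.0 kcal/mol. At the saddle point, C3-C9 measures 1.99 Å to 2.11 Å in eight of ten of the card's reactions, 2.05 Å by the card's estimate and 2.12 Å in the calculation; C7-C6 measures 2.45 Å to 2.64 Å in eight of ten of the card's reactions, 2.55 Å by the card's estimate and 2.45 Å in the calculation. By how far its bonds have changed, this is an early transition state.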